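The forecaster could see the two drawn structures, `C/[N:4]=[C:1](C)/[C:9](N)=[CH:3]/O` and `C[N:4]1[CH:3](O)[C:9](N)=[C:1]1C`, the list of bonds that change, and the level and medium of the calculation. No energy, no distance and no bond order was in view.

What do the structures themselves say? The open chain runs N4, C1, C9, C3. N4 bears a methyl group, C1 a methyl group, C9 an amino group and C3 a hydroxy group. C3-N4 forms, and a ring of four atoms closes. In the drawing C1-N4 drops to a single bond, C9-C3 drops to a single bond, and C9-C1 rises to a double bond.

How high would the barrier be? The forecaster reasoned that the open chain is stabilised by delocalisation from its amino and hydroxy groups into the imine, but it was mistaken about the amino group, whose lone pair spreads onto C3 and not into the imine. It reasoned that a small ring holding a double bond should be costly to make. The forecaster thought that the substituents and the lone pair on the nitrogen could ease the twisting of the chain ends. It still expected that bending the chain and giving up its delocalisation would keep the climb high.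

Where on the path would the saddle point lie? The forecaster expected the closure to cost energy overall, and it concluded that the transition state would therefore stand close to the ring. The forecaster argued that a new bond from carbon to nitrogen should be more compact at the saddle point than one between two carbons, and that the expected position on the path would tighten it further.

Now the geometry from the calculation. The path has a single stage. The saddle point shows C3-N4 at 2.01 Å at the transition state, and the finished ring has C3-N4 at 1.50 Å at the product end of the path.

How far has the bonding gone at that point? A word on definitions: the charges are IAO charges and the bond orders are of Wiberg's kind, in the IAO basis, at B3LYP-D3(BJ)/def2-SVP. The calculation gives a C3-N4 bond order of 0.50 at the transition state, beside a C9-C3 bond order of 1.16. Within the chain it gives a C9-C1 bond order of 1.45 and a C1-N4 bond order of 1.35. By this count, C3-N4 has made 49% of its change in bond order.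

What of the charges at the two ends that meet? The calculation puts 0.12 e on C3 at the reactant end of the path and -0.32 e on N4. At the saddle point it puts 0.18 e on C3 at the transition state and -0.31 e on N4.

Then the energies. On convention, unless something else is named, an energy here is an electronic energy at ωB97M-V/def2-TZVP on geometries from B3LYP-D3(BJ)/def2-SVP in the gas phase, and a barrier is counted from the minimum at the reactant end of the path. For the ring closure the calculation gives a reaction energy of 13.7 kcal/mol in electronic energy between the minima at the two ends of the path at ωB97M-V/def2-TZVP//B3LYP-D3(BJ)/def2-SVP in the gas phase. For the climb, on this one geometry the barrier in electronic energy above the minimum at the reactant end of the path in the gas phase comes to 36.4 kcal/mol at B3LYP-D3(BJ)/def2-SVP, 36.8 kcal/mol at M06-2X/def2-TZVP and 35.7 kcal/mol at ωB97M-V/def2-TZVP.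

That leaves the guesses, one at a time. On the new bond: the blind forecast of 2.00 Å for C3-N4 at the transition state came out 0.01 Å too short, which counts as a hit. On the height of the climb: the blind forecast of 37.0 kcal/mol for the barrier in electronic energy above the minimum at the reactant end of the path at ωB97M-V/def2-TZVP//B3LYP-D3(BJ)/def2-SVP in the gas phase came out 1.3 kcal/mol too high, which counts as a hit. On the place of the saddle point along the path: the blind forecast that the transition state would be late does not hold: this is a central transition state.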